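`C[C:3](=[O:2])[CH-:1][N+:6]#[C:7]C1OCCO1>>C[c:3]1[o:2][c:7](C2OCCO2)[n:6][cH:1]1`

`CC(C)(C)[C:7]#[N+:6][CH-:1][C:3](C)=[O:2]>>CC(C)(C)[c:7]1[o:2][c:3](C)[cH:1][n:6]1`

Read from left to right, both reactions drawn here are of one class: each is a ring closure of a C-acyl nitrile ylide to an oxazole.

The single change between the two structures is the group on C7, an atom that gains a bond in the reaction: the 1,3-dioxolan-2-yl member carries there a saturated five-membered ring with two oxygen atoms, attached through the ring carbon that lies between those oxygens, and the tert-butyl member carries a quaternary carbon with three methyl groups. The rest of the two reactants is the same. The reacting part of each reactant is an open chain. An acetyl group, with C3 as its carbonyl carbon and O2 as its oxygen, stands on C1, a carbon with one hydrogen and a formal negative charge. C1 is bonded to N6, which has a formal positive charge and a triple bond to C7. In both reactions one bond forms, C7-O2, and none breaks. This new bond closes a ring through O2, C3, C1, N6 and C7. In the same step C3-O2 drops to a single bond, N6-C7 drops to a double bond, C1-C3 rises to a double bond, and the formal charges vanish. Each product is an oxazole with a methyl group on C3, a hydrogen on C1 and the group of its member on C7.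

The zero of both barriers is the reactant at its lowest located minimum; every barrier below is computed at B3LYP-D3(BJ)/def2-SVP in the gas phase; at 1.0 kcal/mol or less a gap counts as too close to call; the geometries come from B3LYP-D3(BJ)/def2-SVP for both kinds of energy, the harmonic frequencies from the same level; the free energies are for 298.15 K, each molecule taken as an ideal gas at 1 atm.

For the 1,3-dioxolan-2-yl member the barrier in electronic energy is 2.4 kcal/mol, for the tert-butyl member it is 1.4 kcal/mol; the gap, 1.0 kcal/mol, is too close to call.

In free energy, the 1,3-dioxolan-2-yl member has a barrier of 4.2 kcal/mol and the tert-butyl member one of 2.4 kcal/mol: the tert-butyl member has the lower barrier, by 1.8 kcal/mol.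

Going from electronic energy to free energy, the barrier of the 1,3-dioxolan-2-yl member moves by +1.8 kcal/mol, that of the tert-butyl member by +1.0 kcal/mol; taken as the tert-butyl member's barrier less the 1,3-dioxolan-2-yl member's, the gap is -1.0 kcal/mol in electronic energy and -1.8 kcal/mol in free energy, a move of 0.8 kcal/mol.

Among 39 counted pairs that 40 reactions of the class form, a single barrier moves by a median of 0.8 kcal/mol, the gap of a pair by a median of 0.4 kcal/mol, signs left aside; eight of ten gaps stay within 0.9 kcal/mol; of the 22 pairs whose gap is called in electronic energy, the order in free energy is the same in 16, the reverse in none and too close to call in 6; this pair is among those counted.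

As for a further pair of this class, take the gap in electronic energy as the estimate of the gap in free energy, usually to within 0.9 kcal/mol; the barriers themselves move at least twice as far: 0.8 kcal/mol in the median against 0.4 kcal/mol; how true the harmonic treatment is lies outside these numbers.

This pair's own move of the gap, 0.8 kcal/mol, lies within the 0.9 kcal/mol that covers eight cases of ten; and an order that cannot be called in electronic energy is called in free energy: the lower barrier is the tert-butyl member's.

How often such an estimate holds was counted on some computed cases of the class; for further cases it may hold less often.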